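`[CH:8]#[N+:3][NH-:4].CN(C)[C:7]#[N:1]`

A dimethylamino group sits on C7 of the nitrile in `[CH:8]#[N+:3][NH-:4].CN(C)[C:7]#[N:1]>>CN(C)[c:7]1[nH:4][n:3][cH:8][n:1]1`, and N1, at the other end of that triple bond, bears no substituent. In the nitrile imine, C8 and N4 each bear one hydrogen; N3 stands between them with the formal positive charge, and N4 holds the formal negative charge. The step drawn here, read from left to right, is a 1,3-dipolar cycloaddition of a nitrile imine to a nitrile.

Which bonds join the two molecules? C8-N1 forms and N4-C7 forms, one at each end of the nitrile imine.

What becomes of the triple bonds? C8-N3 and N1-C7, both triple in the reactants, stand as double bonds in the product as drawn with alternating bonds.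

What is new in the product `CN(C)[c:7]1[n:1][cH:8][n:3][nH:4]1`? It has a ring of five atoms and carries no formal charge. C7 now bears N4 beside N1 and the dimethylamino group, and C8 bears N1 beside N3 and its hydrogen.

Both barriers are electronic energies in the gas phase, counted from the separated molecules, on geometries from B3LYP-D3(BJ)/def2-SVP. This step's barrier reads 3.5 kcal/mol at B3LYP-D3(BJ)/def2-SVP and 5.9 kcal/mol at ωB97M-V/def2-TZVP, a move by +2.4 kcal/mol. That move has a median of +3.8 kcal/mol in its class (39 steps computed alike) and runs from +2.6 kcal/mol to +4.9 kcal/mol in eight of ten: this step lies under the lower end of that span. In eight of ten or more of these steps the class's median, added to the barrier at B3LYP-D3(BJ)/def2-SVP, gave the barrier at ωB97M-V/def2-TZVP to within 1.2 kcal/mol: on a next step of the class computed alike allow for that much. Taken as it is, this step's barrier at B3LYP-D3(BJ)/def2-SVP misses the one at ωB97M-V/def2-TZVP by 2.4 kcal/mol; the class's median added gives a sum of 7.3 kcal/mol, 1.4 kcal/mol away: outside the allowance. This step is itself among the 39 steps counted.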